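On seeing `COC(=O)C1=C(C)N(c2cccc(OC)c2)C(=O)/C1=C\c1ccnc[c:9]1[O-:5].[CH3:3][Cl:4]>>COC(=O)C1=C(C)N(c2cccc(OC)c2)C(=O)/C1=C\c1ccnc[c:9]1[O:5][CH3:3].[Cl-:4]`, the forecaster pictured O5 attacking C3 while the chlorine leaves as chloride. The drawing shows an SN2 attack on an alkyl halide by an aryloxide. As drawn, the substrate is an anion with its formal negative charge on O5, and O5 is bonded to C9 of a six-membered ring holding one nitrogen. The ring carbon next to C9 carries an exocyclic alkene. That alkene runs to a five-membered ring with a ring carbonyl, a ring nitrogen bearing a methoxyphenyl group, a methyl group and a methyl ester group. The chloromethane is neutral. On the right of the arrow the negative charge stands on the chloride, and O5 carries the methyl group. Two bonds change as drawn: O5-C3 forms and C3-Cl4 breaks.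

The forecaster judged the strength of O5 as a nucleophile to be the main question. It reasoned that the negative charge would be spread from O5 through the ring and the alkene into the ring carbonyl and, mistakenly, on toward the ester group, which is cross-conjugated and cannot take up that charge by resonance. That spreading should make O5 a weak, soft nucleophile. The forecaster argued that part of this spreading would have to be given up as charge moved onto the chloride. It concluded that the electronic saddle point should stand clearly above the separated species. It reasoned that joining two molecules into one would add a further cost in free energy. Those two costs should make up the barrier. A weak nucleophile should also give a somewhat late transition state. The forecaster expected C3-Cl4 to be clearly stretched there. It expected O5-C3 to be long compared with a finished ether bond but fairly well developed.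

A neural network potential, OrbMol v2, supplied both geometries and energies. Read free energy (298 K, 1 atm, low modes after Grimme), gas phase, counted from the separated molecules, save where noted. For this step the calculation arrives at a barrier of 22.3 kcal/mol. The blind forecast of 22.0 kcal/mol for the barrier was 0.3 kcal/mol too low. Comparing the two sides of the arrow, the step carries a reaction energy of 9.3 kcal/mol, between the separate, relaxed molecules of the two sides. Only one starting conformer was followed.

Now the transition state itself. Charges and Wiberg bond orders are those of GFN2-xTB. The two bonds at C3 appear there as O5-C3 with a bond order of 0.37 at the transition state and C3-Cl4 with a bond order of 0.49. The oxygen's bond to the ring appears as C9-O5 with a bond order of 1.32. As for the geometry at C3, the optimised structure has an angle O5-C3-Cl4 of 176° at the transition state.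

Next come the distances. For the bond that forms, the product has O5-C3 measuring 1.44 Å at the product end of the path. The saddle point shows O5-C3 measuring 1.97 Å at the transition state, and the forecast of 1.95 Å for O5-C3 was 0.02 Å too short. On the chlorine side, the reactant has C3-Cl4 measuring 1.80 Å at the reactant end of the path. The transition state shows C3-Cl4 measuring 2.28 Å at the transition state. The forecast of 2.17 Å for C3-Cl4 was 0.11 Å too short. The potential was trained to reproduce ωB97M-V/def2-TZVPD results. The uphill reaction energy belongs to the gas phase, where nothing solvates the small halide ion; in a polar solvent such an alkylation as a rule runs downhill.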